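Start with what sits on the reacting atoms in `ClC=[C:2]=[O:7].O=[C:8]=[CH:3]F>>O=[C:8]1[O:7]/[C:2](=C/Cl)[C@H:3]1F`. On the left is a chloroketene. C2 is its central carbon, double-bonded to O7 on one side and, on the other, to a carbon that bears chlorine and one hydrogen. That chlorine-bearing carbon has no label, and it stands next to C2. The partner is a fluoroketene. C8 is its central carbon, with an oxygen of its own, and C3 is its end carbon, bearing fluorine and one hydrogen directly. Neither central carbon carries a hydrogen or a halogen. So one halogen stands right on a reacting atom and the other stands one carbon away from one.

Now trace the atoms across the arrow. C3 ends up joined to C2, and C8 ends up joined to O7. C3-C2 forms and C8-O7 forms. C3-C8 drops to a single bond, and C2-O7 drops to a single bond. The product as drawn is a lactone with a four-membered ring. O7, the oxygen of the chloroketene, is now the ring oxygen, and C8 keeps its own oxygen as the lactone carbonyl. C2 keeps its double bond to the chlorine-bearing carbon, which stands outside the ring. C3 is a stereocentre as drawn, carrying fluorine and hydrogen and bonded to C2 and C8. A single saddle point links the pair of ketenes to this ring. What does it cost to reach it?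

No structure was relaxed in a solvent: each number there rests on single points at the gas-phase geometries and is set against the gas phase; energies are electronic, at B3LYP-D3(BJ)/def2-SVP, the barrier counted from the complex of the two partners; 0.5 kcal/mol or less counts as about the same. The calculation gives this step a barrier of 14.5 kcal/mol in the gas phase. Acetonitrile lowers the barrier by 1.6 kcal/mol in the conductor-like model and lowers it by 2.2 kcal/mol in SMD. Toluene lowers the barrier by 0.9 kcal/mol in the conductor-like model and lowers it by 1.1 kcal/mol in SMD. Acetonitrile leaves the barrier 0.7 kcal/mol below where toluene leaves it, both in the conductor-like model. The charges are IAO charges. The labelled atoms are C2 and O7 of the chloroketene and C3 and C8 of the fluoroketene, and at them C3-C2 forms, C8-O7 forms, C3-C8 drops to a single bond and C2-O7 drops to a single bond. Signs aside, the labelled atoms bear about as much charge at the transition state as at the reactant end of the path. Of every 100 steps computed alike whose labelled atoms bear about as much charge, signs aside, at the transition state, acetonitrile in the conductor-like model lowers the barrier in 54, leaves it about the same in 33 and raises it in 13: this step is one of the 54 with the lower barrier; in SMD acetonitrile lowers this step's barrier.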